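`Fc1ccccc1[C:4](=[CH2:7])[N-:2][N+:9]#[C:8]c1ccccc1`

Which bonds have to be made and broken here? You have to make C8-C7 and rework N2-C4, C8-N9 and C4-C7, as you can read from `Fc1ccccc1[C:4](=[CH2:7])[N-:2][N+:9]#[C:8]c1ccccc1>>Fc1ccccc1[C:4]1=[N:2][N:9]=[C:8](c2ccccc2)[CH2:7]1`. As drawn, from left to right, this step is a 1,5-electrocyclisation of an N-vinyl nitrile imine.

What is the reactant? Read it along its chain of five heavy atoms: C7, C4, N2, N9, C8. C7 is the methylene end, a carbon with two hydrogens, joined by a double bond to C4. C4 carries a phenyl ring with a fluorine ortho to the point of attachment, and a single bond joins it to N2. N2 bears the formal negative charge and is singly bonded to N9. N9 bears the formal positive charge and is joined by a triple bond to C8. C8 carries a phenyl ring with no substituent.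

What sits at the two ends of the chain? You find two hydrogens on C7 and the phenyl ring on C8, and these two carbons are the atoms that meet. C8-C7 forms, and it is the one new bond of the step. C4-C7 drops to a single bond. N2-C4 rises to a double bond. C8-N9 drops to a double bond. Does anything leave? Every atom of the reactant stays in the molecule, and the two hydrogens stay on C7, so reactant and product are isomers.

What do you have at the end? You have a neutral five-membered ring of C4, N2, N9, C8 and C7, with no formal charge drawn on either nitrogen. C7 is now a ring methylene between C4 and C8, C4 still bears the fluorinated phenyl ring, and C8 still bears the phenyl ring.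

In this class one molecule passes through the saddle point; level, geometries and harmonic frequencies: B3LYP-D3(BJ)/def2-SVP, gas phase; both barriers count from the reactant at its lowest located minimum. Added here is the change in zero-point energy, the energy that a molecule's vibrations keep even at absolute zero. This reaction's barrier: 15.9 kcal/mol in electronic energy, 15.3 kcal/mol with zero-point energy; the correction is -0.6 kcal/mol. 99 reactions counted for the class: a median correction of -0.7 kcal/mol, four in five between -0.8 kcal/mol and -0.5 kcal/mol. Among these reactions a correction of -0.7 kcal/mol brought the electronic barrier to the one with zero-point energy, within a margin of 0.2 kcal/mol, in at least four cases in five. Here: 15.2 kcal/mol with the median correction, 15.3 kcal/mol by the calculation: 0.1 kcal/mol apart, inside the margin.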